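How high is the barrier of the step `CCC[C:6](CCC)=[O+:2][O-:7]>>CCC[C:6]1(CCC)[O:2][O:7]1` at each level of theory, when all levels share the structures of a single optimisation?

The bond C6-O7 has to form, and C6-O2 drops to a single bond. In the reactant, C6 carries two propyl chains and a double bond to O2, which bears a formal positive charge, while O7, bound to O2, bears a formal negative charge. The drawn product holds a three-membered ring of one carbon and two oxygens, and both formal charges are gone. As drawn, from left to right, this step is a closure of a carbonyl oxide to a dioxirane.

The saddle point and the minima on both sides were optimised at B3LYP-D3(BJ)/def2-SVP in the gas phase, and every other level here is a single point on those structures. What barrier does each of those levels give? How far does each stand from the number of the geometry's own level? And what reaction energy goes with each?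

Energies are given in electronic energy at B3LYP-D3(BJ)/def2-SVP in the gas phase, unless something else is named, and a barrier is counted from the reactant at its lowest located minimum. The calculation assigns this step a barrier of 24.7 kcal/mol in electronic energy above the reactant at its lowest located minimum at B3LYP-D3(BJ)/def2-SVP in the gas phase. The first single point gives a barrier of 26.0 kcal/mol in electronic energy above the reactant at its lowest located minimum at PBE0-D3(BJ)/def2-SVP//B3LYP-D3(BJ)/def2-SVP in the gas phase. Next in the series comes a barrier of 24.4 kcal/mol in electronic energy above the reactant at its lowest located minimum at PBE0-D3(BJ)/def2-TZVP//B3LYP-D3(BJ)/def2-SVP in the gas phase. A further single point yields a barrier of 25.2 kcal/mol in electronic energy above the reactant at its lowest located minimum at ωB97X-D/def2-SVP//B3LYP-D3(BJ)/def2-SVP in the gas phase. After it stands a barrier of 21.9 kcal/mol in electronic energy above the reactant at its lowest located minimum at ωB97M-V/def2-TZVP//B3LYP-D3(BJ)/def2-SVP in the gas phase. The series closes with a barrier of 24.3 kcal/mol in electronic energy above the reactant at its lowest located minimum at M06-2X/6-311+G(d,p)//B3LYP-D3(BJ)/def2-SVP in the gas phase.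

Now the reaction energies, in the same order. The optimised minima themselves come with a -18.9 kcal/mol reaction energy in electronic energy between the separate, relaxed molecules of the two sides at B3LYP-D3(BJ)/def2-SVP in the gas phase. The first single point gives a -22.2 kcal/mol reaction energy in electronic energy between the separate, relaxed molecules of the two sides at PBE0-D3(BJ)/def2-SVP//B3LYP-D3(BJ)/def2-SVP in the gas phase. The next one yields a -20.3 kcal/mol reaction energy in electronic energy between the separate, relaxed molecules of the two sides at PBE0-D3(BJ)/def2-TZVP//B3LYP-D3(BJ)/def2-SVP in the gas phase. Then comes a -23.1 kcal/mol reaction energy in electronic energy between the separate, relaxed molecules of the two sides at ωB97X-D/def2-SVP//B3LYP-D3(BJ)/def2-SVP in the gas phase. After it stands a -22.9 kcal/mol reaction energy in electronic energy between the separate, relaxed molecules of the two sides at ωB97M-V/def2-TZVP//B3LYP-D3(BJ)/def2-SVP in the gas phase. The series closes with a -23.7 kcal/mol reaction energy in electronic energy between the separate, relaxed molecules of the two sides at M06-2X/6-311+G(d,p)//B3LYP-D3(BJ)/def2-SVP in the gas phase.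

What remains is the distance of each barrier from that of the geometry's own level, taken in the same order again. For the first single point, in electronic energy in the gas phase, the change from B3LYP-D3(BJ)/def2-SVP to PBE0-D3(BJ)/def2-SVP//B3LYP-D3(BJ)/def2-SVP raises the barrier, counted from the reactant at its lowest located minimum, by 1.3 kcal/mol. For the second, in electronic energy in the gas phase, the change from B3LYP-D3(BJ)/def2-SVP to PBE0-D3(BJ)/def2-TZVP//B3LYP-D3(BJ)/def2-SVP moves the barrier, counted from the reactant at its lowest located minimum, by 0.3 kcal/mol, which counts as about the same. For the third, in electronic energy in the gas phase, the change from B3LYP-D3(BJ)/def2-SVP to ωB97X-D/def2-SVP//B3LYP-D3(BJ)/def2-SVP moves the barrier, counted from the reactant at its lowest located minimum, by 0.5 kcal/mol, which counts as about the same. For the fourth, in electronic energy in the gas phase, the change from B3LYP-D3(BJ)/def2-SVP to ωB97M-V/def2-TZVP//B3LYP-D3(BJ)/def2-SVP lowers the barrier, counted from the reactant at its lowest located minimum, by 2.8 kcal/mol. For the fifth, in electronic energy in the gas phase, the change from B3LYP-D3(BJ)/def2-SVP to M06-2X/6-311+G(d,p)//B3LYP-D3(BJ)/def2-SVP moves the barrier, counted from the reactant at its lowest located minimum, by 0.4 kcal/mol, which counts as about the same.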